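Look at `CO[C@@:4]1(c2ccco2)[CH:1]=[CH:5][C:9]1=O>>CO/[C:4](c1ccco1)=[CH:1]/[CH:5]=[C:9]=O` and begin with what sits around the reacting atoms: C4 carries a methoxy group and a furyl ring, and its neighbour C9 carries the carbonyl oxygen. As drawn, from left to right, this step is an electrocyclic ring opening of a cyclobutenone to a vinylketene.

What is the molecule on the left? It is a four-membered carbon ring with a ketone and one ring double bond. C1 and C5 each bear one hydrogen and share that double bond; C5 is bonded to C9, and C9 closes back to C4. With four different partners, C4 is a stereocentre as drawn. And on the right? You see an open chain. At one end stands C4, now with three partners and no stereocentre, still holding the methoxy group and the furyl ring; at the other end stands a ketene unit, where C9 holds its oxygen by a double bond. Which bond is gone? C9-C4 breaks. Which bonds are new? No pair of atoms that stood apart in the reactant ends up bonded. The new double bonds lie between atoms already joined: C1-C4 rises to a double bond, C5-C1 drops to a single bond, and C9-C5 rises to a double bond.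

By reaction energy is meant the difference between the minima at the two ends of the path; one set of geometries, optimised at B3LYP-D3(BJ)/def2-SVP, serves both levels; the comparison is of electronic energies in the gas phase. The reaction energy of this step is -10.4 kcal/mol at M06-2X/def2-TZVP, -6.7 kcal/mol at ωB97M-V/def2-TZVP; the shift is +3.7 kcal/mol. In this class, with 127 steps counted, the shift has its median at +2.6 kcal/mol; +2.1 kcal/mol to +3.4 kcal/mol holds eight of ten; among those counted, this step lies over that span. On a further step of the class, the class's rule gives its reaction energy at ωB97M-V/def2-TZVP as the one at M06-2X/def2-TZVP plus 2.6 kcal/mol, with a margin of 0.8 kcal/mol, that span's farthest reach from its median; such a margin covers the move from one level to the other and says nothing of the error left at the second. Applied to this step, the rule turns -10.4 kcal/mol into -7.8 kcal/mol (plus 2.6 kcal/mol); at ωB97M-V/def2-TZVP the calculation gives -6.7 kcal/mol, 1.1 kcal/mol away, outside the margin.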